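Question: which bonds change in the step `CC[N+:2](=[CH2:8])[C-:6](C)[CH:1]=[C:5](C)[CH3:4]>>CC[N:2]([CH3:8])/[C:6](C)=[CH:1]\[C:5](C)=[CH2:4]`, and what does the calculation give for it?

Answer: H4-C8 has to be made and H4-C4 has to be broken. The step drawn here, read from left to right, is a [1,6] shift of hydrogen from a methyl group, cis to the dipole on the far carbon of the vinyl group, to the methylene end of a vinyl azomethine ylide, giving an N-methyl-1-aminodiene.

The reactant `[CH2:8]=[N+:2](CC)[C-:6](C)[CH:1]=[C:5](C)[CH3:4]` is a single molecule with two formal charges, the positive one on N2 and the negative one on C6. N2 is double-bonded to C8, the methylene end of the ylide, which carries two hydrogens. C6 is joined by a single bond to C1, and C1 is double-bonded to C5. C4 is a methyl group on C5, and H4 is one of its three hydrogens. The chain C4, C5, C1, C6, N2, C8 has six atoms, with the carbon that gives up H4 at one end and the carbon that takes it at the other. C5 carries a second methyl group, C6 a methyl group of its own, and N2 an ethyl group.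

The product `[CH2:4]=[C:5](C)/[CH:1]=[C:6](/C)[N:2]([CH3:8])CC` is again a single molecule, and it has no formal charges. C8 is now a methyl group on N2, and C4 is a methylene end. N2-C8 drops to a single bond, and C5-C1 drops to a single bond. C1-C6 rises to a double bond, and C4-C5 rises to a double bond. Across C1-C6, N2 and C5 are drawn cis.

The geometries, the harmonic frequencies and the energies all come from one level, B3LYP-D3(BJ)/def2-SVP in the gas phase; in this class one molecule becomes another; for both reaction energies the reactant side's energy is taken off the product side's: a difference between the reactant and the product, each at its lowest located minimum; each species counts as an ideal gas at 1 atm, 298.15 K; what is called the entropy term is minus the temperature times the change of entropy: plus where entropy is lost, minus where it is gained. In electronic energy the reaction energy is -19.3 kcal/mol, in free energy -19.0 kcal/mol: this step's correction comes to +0.3 kcal/mol. This correction is made of +0.5 kcal/mol in zero-point energy and thermal enthalpy and -0.2 kcal/mol in the entropy term. Taking every class together, over 17,607 computed steps in which one molecule becomes another, none larger than 26 non-hydrogen atoms, the median correction is +0.1 kcal/mol, four in five from -1.6 kcal/mol to +3.1 kcal/mol; where no class is known, the rule by the count of molecules adds nothing to the electronic reaction energy; keep a margin of 3.0 kcal/mol. Counting this class alone, 127 steps give a median correction of +1.4 kcal/mol, four in five between +0.3 kcal/mol and +2.5 kcal/mol; the step told here stands at the lower end of that range. The reaction energy in free energy of a further step of this class is estimated as its electronic reaction energy plus 1.4 kcal/mol, the margin being 1.1 kcal/mol (how far that range reaches from its median: at least four in five of the counted steps stay within that margin); the two margins come from how far the corrections scatter; the error of the level itself is in neither; the class's margin, 1.1 kcal/mol, is more than half of its median correction's 1.4 kcal/mol: the class's rule tells the sign of the correction rather than its size. On this step the rule by the count of molecules adds nothing: -19.3 kcal/mol against -19.0 kcal/mol computed, 0.3 kcal/mol apart, inside the count's margin of 3.0 kcal/mol. The class's rule, worked likewise: -19.3 kcal/mol plus 1.4 kcal/mol gives -17.9 kcal/mol, and that lies 1.1 kcal/mol from the computed -19.0 kcal/mol, inside the class's margin of 1.1 kcal/mol; here the rule by the count of molecules comes nearer.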